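Look first at what sits on the reacting atoms of `CC(=O)c1ccc([C:1]([O:9][CH2:2][CH:8]=[CH2:4])=[CH2:7])cc1`. C1 carries the benzene ring, which has an acetyl group at its para position. C1 is also joined to the methylene end C7 by a double bond and to O9 by a single bond. O9 carries an allyl group made of C2, C8 and C4. Now read the product, `CC(=O)c1ccc([C:1](=[O:9])[CH2:7][CH2:4][CH:8]=[CH2:2])cc1`. Which bonds must change? C7-C4 forms and O9-C2 breaks. C1-O9 rises to a double bond and so does C2-C8, while C7-C1 drops to a single bond and so does C8-C4. At the saddle point the reacting atoms form a ring of six atoms, and its shape is a boat.

What would you say with the structures alone before you? The forecaster reasoned that the aryl group is conjugated on both sides, so that its effect on the reaction energy should largely cancel. It thought that the gain of a carbon-oxygen double bond should release energy. For the barrier, the forecaster argued that the aryl group on C1 would help mildly, but that the boat shape should cost more than this help brings back.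

Before any energy you need the convention: barriers are counted from the reactant at its lowest located minimum; unless something else is named they are given in electronic energy, in the gas phase, at ωB97M-V/def2-TZVP//B3LYP-D3(BJ)/def2-SVP. The climb to this boat comes out as a 34.4 kcal/mol barrier in electronic energy above the reactant at its lowest located minimum at ωB97M-V/def2-TZVP//B3LYP-D3(BJ)/def2-SVP in the gas phase. On the height of the climb: the blind forecast of 33.0 kcal/mol for the barrier in electronic energy above the reactant at its lowest located minimum at ωB97M-V/def2-TZVP//B3LYP-D3(BJ)/def2-SVP in the gas phase was 1.4 kcal/mol too low, which counts as a hit. The blind forecast of -21.0 kcal/mol for the reaction energy in electronic energy between the separate, relaxed molecules of the two sides at ωB97M-V/def2-TZVP//B3LYP-D3(BJ)/def2-SVP in the gas phase was 0.8 kcal/mol too low, which counts as a hit.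

How does the number move when you change the kind of energy? Take zero-point energy into the count, and going from electronic energy to electronic energy with zero-point energy at B3LYP-D3(BJ)/def2-SVP in the gas phase lowers the barrier, counted from the reactant at its lowest located minimum, by 1.2 kcal/mol. The enthalpy of activation is the difference in enthalpy between the saddle point and the reactant, that is, the electronic energy with zero-point energy and the thermal terms added. For this step going from electronic energy to enthalpy at B3LYP-D3(BJ)/def2-SVP in the gas phase lowers the barrier, counted from the reactant at its lowest located minimum, by 1.6 kcal/mol. Next, going from electronic energy to free energy (harmonic, 1 atm) at B3LYP-D3(BJ)/def2-SVP in the gas phase moves the barrier, counted from the reactant at its lowest located minimum, by 0.5 kcal/mol, which counts as about the same. With the low modes treated after Grimme you get a 33.8 kcal/mol barrier in free energy (low modes after Grimme, 1 atm) above the reactant at its lowest located minimum at ωB97M-V/def2-TZVP//B3LYP-D3(BJ)/def2-SVP in the gas phase.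

What do other levels say on the same geometries? Side by side, with the saddle point and the minima on both sides kept as optimised at B3LYP-D3(BJ)/def2-SVP, the barrier in electronic energy above the reactant at its lowest located minimum in the gas phase comes to 28.8 kcal/mol at B3LYP-D3(BJ)/def2-SVP, 27.3 kcal/mol at B3LYP-D3(BJ)/def2-TZVP, 31.9 kcal/mol at PBE0-D3(BJ)/def2-SVP, 30.6 kcal/mol at PBE0-D3(BJ)/def2-TZVP and 34.4 kcal/mol at ωB97M-V/def2-TZVP. Against the level of the geometry itself, in electronic energy in the gas phase, the change from B3LYP-D3(BJ)/def2-SVP to PBE0-D3(BJ)/def2-SVP//B3LYP-D3(BJ)/def2-SVP raises the barrier, counted from the reactant at its lowest located minimum, by 3.1 kcal/mol. One setting remains, the standard state, and there the calculation arrives at a 33.9 kcal/mol barrier in free energy (harmonic, 1 M) above the reactant at its lowest located minimum at ωB97M-V/def2-TZVP//B3LYP-D3(BJ)/def2-SVP in the gas phase.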